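`C[S@@H+:5][Si-:3](c1ccc(Br)cc1)c1ccc(Br)cc1`

Note to self, drawing first: two para-bromophenyl groups sit on Si3, and S5 carries a methyl group and H5: `C[S@@H+:5][Si-:3](c1ccc(Br)cc1)c1ccc(Br)cc1>>C[S:5][SiH:3](c1ccc(Br)cc1)c1ccc(Br)cc1`.

As drawn, from left to right, this step is a shift of a hydrogen from sulfur to silicon in the Lewis adduct of a silylene with a single thiol molecule, the second half of the insertion into the S-H bond, computed in the gas phase.

Start with the reactant. Si3 has three bonds, to S5 and to the ipso carbons of the two aryl rings, and it bears a formal minus charge, which as drawn leaves it a lone pair and no hydrogen. S5 also has three bonds, to the methyl carbon, to Si3 and to H5, and it bears a formal plus charge and one lone pair. Three different partners plus that lone pair make S5 a stereocentre, and the labelled drawing gives it a definite configuration. Each aryl ring has its bromine para to silicon. The two formal charges cancel, so the reactant is neutral overall, with the charges on neighbouring atoms.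

Now the product, which has no formal charges. S5 has two bonds, to the methyl carbon and to Si3, and it is no longer a stereocentre. Si3 has four bonds, to S5, to the former H5 and to the two aryl rings. Two bonds change as drawn: S5-H5 breaks and Si3-H5 forms. H5 passes from S5 to its direct neighbour Si3. In electron bookkeeping, the pair of the S5-H5 bond stays on S5 as its second lone pair, and the lone pair of Si3 becomes the Si3-H5 bond.

No structure was relaxed in a solvent model: each such model acts on the gas-phase geometries as they are; the level is B3LYP-D3(BJ)/def2-SVP throughout, and the kind of energy is electronic; each barrier stands above the reactant at its lowest located minimum.

For this step the calculation gives a barrier of 13.3 kcal/mol in the gas phase and of 16.8 kcal/mol in a conductor-like polarizable continuum model of acetonitrile: the change of medium shifts the barrier by +3.5 kcal/mol.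

In the class as counted, 141 steps, the same change of medium shifts the barrier by +3.7 kcal/mol in the median, and by +2.8 kcal/mol to +4.6 kcal/mol in eight of ten; this step, itself counted, lies within that span.

As for a further step of this class, the barrier in the conductor-like model of acetonitrile is estimated as the one in the gas phase plus 3.7 kcal/mol; the margin that goes with the estimate is 0.9 kcal/mol, the farthest that the span runs from its median; that margin is on the change of medium alone.

Taking this step as the case, 13.3 kcal/mol plus 3.7 kcal/mol is 17.0 kcal/mol; in the conductor-like model of acetonitrile the calculation finds 16.8 kcal/mol, so that 0.2 kcal/mol lies between the two, inside the margin; without the 3.7 kcal/mol of the rule the gap is 3.5 kcal/mol.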